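Let us put the step on the board: `COC(=O)[N:2]=[N+:7]=[N-:4].C[C:6](C)=[CH2:8]>>COC(=O)[N:2]1[N:7]=[N:4][C:6](C)(C)[CH2:8]1`. Start with what sits on the atoms that react. N2 is the azide end that carries the methoxycarbonyl group, N7 is the central nitrogen with the formal positive charge, and N4 is the bare terminal nitrogen with the formal negative charge. On the alkene, C6 carries two methyl groups and C8 is a methylene end. Two bonds form, N2-C8 and N4-C6. C8-C6 drops to a single bond. N2-N7 drops to a single bond as well. The product `COC(=O)[N:2]1[CH2:8][C:6](C)(C)[N:4]=[N:7]1` has a ring of five atoms: N2, N7, N4, C6 and C8. At the transition state the reacting atoms already form a ring of five atoms.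

As drawn, from left to right, this step is a 1,3-dipolar cycloaddition of an azide to an alkene.

There is one saddle point here, and we want to ask what its barrier is. How high does it stand? Does that number move when we change the kind of energy? And from which zero are we counting?

We start with one agreement: here the level is ωB97M-V/def2-TZVP//B3LYP-D3(BJ)/def2-SVP in the gas phase, energies are told in electronic energy and a barrier is measured from the separated molecules, save where something else is named. On that footing the calculation places the saddle point at a 22.2 kcal/mol barrier in electronic energy above the separated molecules at ωB97M-V/def2-TZVP//B3LYP-D3(BJ)/def2-SVP in the gas phase.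

Now we walk through the kinds of energy, one at a time. With zero-point energy included we write down a 23.2 kcal/mol barrier in electronic energy with zero-point energy above the separated molecules at ωB97M-V/def2-TZVP//B3LYP-D3(BJ)/def2-SVP in the gas phase. Enthalpy places the saddle point at a 22.8 kcal/mol barrier in enthalpy above the separated molecules at ωB97M-V/def2-TZVP//B3LYP-D3(BJ)/def2-SVP in the gas phase. Turning to free energy, we write a 34.7 kcal/mol barrier in free energy (harmonic, 1 atm) above the separated molecules at ωB97M-V/def2-TZVP//B3LYP-D3(BJ)/def2-SVP in the gas phase. At B3LYP-D3(BJ)/def2-SVP in the gas phase, free energy (harmonic, 1 atm) in place of electronic energy raises the barrier, counted from the separated molecules, by 12.5 kcal/mol. Treating the low modes after Grimme, we arrive at a 35.6 kcal/mol barrier in free energy (low modes after Grimme, 1 atm) above the separated molecules at ωB97M-V/def2-TZVP//B3LYP-D3(BJ)/def2-SVP in the gas phase.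

The standard state of a dissolved species is the reference concentration to which its free energy is referred. On the molar standard state, the harmonic treatment yields a 32.8 kcal/mol barrier in free energy (harmonic, 1 M) above the separated molecules at ωB97M-V/def2-TZVP//B3LYP-D3(BJ)/def2-SVP in the gas phase. The Grimme treatment on that same standard state yields a 33.7 kcal/mol barrier in free energy (low modes after Grimme, 1 M) above the separated molecules at ωB97M-V/def2-TZVP//B3LYP-D3(BJ)/def2-SVP in the gas phase.

Next comes the zero itself. Every count on the board so far began at the separated molecules. The two partners also form a complex at the reactant end of the path, and that minimum is a starting point of its own. How high is the saddle point when we stand there? From that complex the calculation finds a 26.4 kcal/mol barrier in electronic energy above the complex of the two partners at ωB97M-V/def2-TZVP//B3LYP-D3(BJ)/def2-SVP in the gas phase. The enthalpy count from the same minimum stands at a 25.6 kcal/mol barrier in enthalpy above the complex of the two partners at ωB97M-V/def2-TZVP//B3LYP-D3(BJ)/def2-SVP in the gas phase. In free energy we write a 28.8 kcal/mol barrier in free energy (harmonic, 1 atm) above the complex of the two partners at ωB97M-V/def2-TZVP//B3LYP-D3(BJ)/def2-SVP in the gas phase. With the low modes after Grimme we write a 28.0 kcal/mol barrier in free energy (low modes after Grimme, 1 atm) above the complex of the two partners at ωB97M-V/def2-TZVP//B3LYP-D3(BJ)/def2-SVP in the gas phase. Counted from the complex of the two partners the barrier in electronic energy at B3LYP-D3(BJ)/def2-SVP in the gas phase is 6.0 kcal/mol higher than counted from the separated molecules. Keep basis-set superposition in mind: with a double-zeta basis, partners that sit close use each other's basis functions, so the complex and the saddle point both come out a few kcal/mol too low relative to the separated molecules.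

Where does the step lead? It ends at the ring of five atoms. The step has a reaction energy of -23.1 kcal/mol in electronic energy between the minima at the two ends of the path at B3LYP-D3(BJ)/def2-SVP in the gas phase. The path shows a reaction energy of -26.8 kcal/mol in electronic energy between the minima at the two ends of the path at ωB97M-V/def2-TZVP//B3LYP-D3(BJ)/def2-SVP in the gas phase.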